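What sits on the atoms that are going to react? In `C/[CH:8]=[CH:5]/[CH:1]=[CH:2]/Cl` a chlorine stands on C2 and a methyl group on C8, the two ends of a chain of four carbons with two double bonds, while C1 and C5 in the middle carry hydrogen alone. In `Fc1cc(F)cc(C[CH:7]=[O:9])c1` the carbonyl carbon C7 carries a hydrogen and a methylene group, and that methylene group leads to a benzene ring with two fluorines; O9 is the carbonyl oxygen. The product as drawn is `C[C@H:8]1[CH:5]=[CH:1][C@@H:2](Cl)[C@@H:7](Cc2cc(F)cc(F)c2)[O:9]1`, with a ring of six atoms that holds the oxygen.

What has to change to get from one side to the other? Two bonds form, C2-C7 and C8-O9. C7-O9 drops to a single bond, C2-C1 and C5-C8 drop to single bonds, and C1-C5 rises to a double bond. The step drawn here, read from left to right, is a hetero-Diels-Alder reaction of a diene with a heterodienophile.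

Where do the structures behind any energy come from? The saddle point and the minima on both sides were optimised at B3LYP-D3(BJ)/def2-SVP, and every other level named here is a single point on those geometries. At that saddle point the reacting atoms form a ring of six atoms, and the shape is endo.

Three things remain open. How high is the barrier at each level? What is the reaction energy at each level? And how large is the shift from the geometry's own level to each of the others?

The setting, unless another is named: electronic energy, B3LYP-D3(BJ)/def2-SVP, the gas phase, with a barrier measured from the separated molecules. The starting figure for the step is an 11.8 kcal/mol barrier at B3LYP-D3(BJ)/def2-SVP in the gas phase, in electronic energy, above the separated molecules. What do the other levels give for this same saddle point? The first single point brings a 16.7 kcal/mol barrier at M06-2X/6-311+G(d,p)//B3LYP-D3(BJ)/def2-SVP in the gas phase, in electronic energy, above the separated molecules. The second brings a 15.6 kcal/mol barrier at PBE0-D3(BJ)/def2-TZVP//B3LYP-D3(BJ)/def2-SVP in the gas phase, in electronic energy, above the separated molecules. The third brings a 21.1 kcal/mol barrier at ωB97X-D/def2-TZVP//B3LYP-D3(BJ)/def2-SVP in the gas phase, in electronic energy, above the separated molecules.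

Now the product side, taken against the reactants. The calculation starts from a -30.0 kcal/mol reaction energy at B3LYP-D3(BJ)/def2-SVP in the gas phase, in electronic energy, between the separate, relaxed molecules of the two sides. The first single point has a -32.9 kcal/mol reaction energy at M06-2X/6-311+G(d,p)//B3LYP-D3(BJ)/def2-SVP in the gas phase, in electronic energy, between the separate, relaxed molecules of the two sides. The second has a -31.6 kcal/mol reaction energy at PBE0-D3(BJ)/def2-TZVP//B3LYP-D3(BJ)/def2-SVP in the gas phase, in electronic energy, between the separate, relaxed molecules of the two sides. The third has a -27.8 kcal/mol reaction energy at ωB97X-D/def2-TZVP//B3LYP-D3(BJ)/def2-SVP in the gas phase, in electronic energy, between the separate, relaxed molecules of the two sides.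

That leaves the last question, the size of each shift in the barrier, taken in the same order. For the first single point, from B3LYP-D3(BJ)/def2-SVP to M06-2X/6-311+G(d,p)//B3LYP-D3(BJ)/def2-SVP the barrier, counted from the separated molecules, rises by 4.9 kcal/mol; both barriers are in electronic energy in the gas phase. For the second, from B3LYP-D3(BJ)/def2-SVP to PBE0-D3(BJ)/def2-TZVP//B3LYP-D3(BJ)/def2-SVP the barrier, counted from the separated molecules, rises by 3.8 kcal/mol; both barriers are in electronic energy in the gas phase. For the third, from B3LYP-D3(BJ)/def2-SVP to ωB97X-D/def2-TZVP//B3LYP-D3(BJ)/def2-SVP the barrier, counted from the separated molecules, rises by 9.3 kcal/mol; both barriers are in electronic energy in the gas phase.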